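Two bonds have to break in `O=[S@:5]1[O:8][CH2:9][CH:2]=[CH:3][C@H:1]1c1ccccc1F>>O=[S:5]=[O:8].Fc1ccccc1/[CH:1]=[CH:3]\[CH:2]=[CH2:9]`: C1-S5 and C9-O8. The drawn structures ask for further changes. C1-C3 rises to a double bond, C2-C9 rises to a double bond, O8-S5 rises to a double bond, and C3-C2 drops to a single bond. In the reactant, S5, O8, C9, C2, C3 and C1 make up a ring of six atoms, and the fluorophenyl group stands on C1. On the product side, that group stands at one end of the chain C1, C3, C2, C9, and S5 and O8 leave as sulfur dioxide. As drawn, from left to right, this step is a retro-hetero-Diels-Alder loss of sulfur dioxide from a sultine to a diene.

How high is the saddle point between these two ends? And what has to be known before that question means anything: which kind of energy, counted from where, from which method, in which medium? A convention comes before any figure: the level is ωB97M-V/def2-TZVP//B3LYP-D3(BJ)/def2-SVP in the gas phase and the energies are given in electronic energy, unless something else is named; a barrier is counted from the reactant at its lowest located minimum. On that footing, the calculation finds a 30.8 kcal/mol barrier in electronic energy above the reactant at its lowest located minimum at ωB97M-V/def2-TZVP//B3LYP-D3(BJ)/def2-SVP in the gas phase.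

Now the vibrations, starting with the zero-point energy. Once it is included, the saddle point stands at a 29.2 kcal/mol barrier in electronic energy with zero-point energy above the reactant at its lowest located minimum at ωB97M-V/def2-TZVP//B3LYP-D3(BJ)/def2-SVP in the gas phase. What about the thermal terms? Enthalpy places it at a 29.3 kcal/mol barrier in enthalpy above the reactant at its lowest located minimum at ωB97M-V/def2-TZVP//B3LYP-D3(BJ)/def2-SVP in the gas phase. The next kind of energy brings a 29.7 kcal/mol barrier in free energy (harmonic, 1 atm) above the reactant at its lowest located minimum at ωB97M-V/def2-TZVP//B3LYP-D3(BJ)/def2-SVP in the gas phase. Does the handling of the low modes count for anything? Their treatment yields a 29.2 kcal/mol barrier in free energy (low modes after Grimme, 1 atm) above the reactant at its lowest located minimum at ωB97M-V/def2-TZVP//B3LYP-D3(BJ)/def2-SVP in the gas phase. A sceptic also asks what reference a free energy has: the standard state of a free energy names the concentration at which each dissolved species is counted. With that reference, the two free energies read as a 29.7 kcal/mol barrier in free energy (harmonic, 1 M) above the reactant at its lowest located minimum at ωB97M-V/def2-TZVP//B3LYP-D3(BJ)/def2-SVP in the gas phase and a 29.2 kcal/mol barrier in free energy (low modes after Grimme, 1 M) above the reactant at its lowest located minimum at ωB97M-V/def2-TZVP//B3LYP-D3(BJ)/def2-SVP in the gas phase.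

Then there is the electronic method itself, with the structures left untouched. The barrier in electronic energy above the reactant at its lowest located minimum in the gas phase, always with the saddle point and the minima on both sides as optimised at B3LYP-D3(BJ)/def2-SVP, comes to 21.4 kcal/mol at B3LYP-D3(BJ)/def2-SVP, 20.7 kcal/mol at B3LYP-D3(BJ)/6-31G(d), 31.4 kcal/mol at M06-2X/6-311+G(d,p), 26.4 kcal/mol at PBE0-D3(BJ)/def2-TZVP and 30.8 kcal/mol at ωB97M-V/def2-TZVP. What does each method do against the one that produced the geometries? Set against B3LYP-D3(BJ)/def2-SVP, B3LYP-D3(BJ)/6-31G(d)//B3LYP-D3(BJ)/def2-SVP moves the barrier, counted from the reactant at its lowest located minimum, by 0.7 kcal/mol, which counts as about the same, both in electronic energy in the gas phase. Set against B3LYP-D3(BJ)/def2-SVP, PBE0-D3(BJ)/def2-TZVP//B3LYP-D3(BJ)/def2-SVP raises the barrier, counted from the reactant at its lowest located minimum, by 5.0 kcal/mol, both in electronic energy in the gas phase. Set against B3LYP-D3(BJ)/def2-SVP, M06-2X/6-311+G(d,p)//B3LYP-D3(BJ)/def2-SVP raises the barrier, counted from the reactant at its lowest located minimum, by 10.0 kcal/mol, both in electronic energy in the gas phase.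

Does a surrounding continuum move the saddle point relative to the reactant? For toluene, going from the gas phase to a conductor-like polarizable continuum model of toluene at B3LYP-D3(BJ)/def2-SVP, in electronic energy, moves the barrier, counted from the reactant at its lowest located minimum, by 0.0 kcal/mol, which counts as about the same, and going from the gas phase to the SMD (solvation model based on density) continuum model of toluene at B3LYP-D3(BJ)/def2-SVP, in electronic energy, moves the barrier, counted from the reactant at its lowest located minimum, by 0.1 kcal/mol, which counts as about the same. For acetonitrile, going from the gas phase to a conductor-like polarizable continuum model of acetonitrile at B3LYP-D3(BJ)/def2-SVP, in electronic energy, moves the barrier, counted from the reactant at its lowest located minimum, by 0.1 kcal/mol, which counts as about the same, and going from the gas phase to the SMD (solvation model based on density) continuum model of acetonitrile at B3LYP-D3(BJ)/def2-SVP, in electronic energy, moves the barrier, counted from the reactant at its lowest located minimum, by 0.2 kcal/mol, which counts as about the same.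

Where does the step lead? The path has a reaction energy in electronic energy between the minima at the two ends of the path at B3LYP-D3(BJ)/def2-SVP in the gas phase that comes to 8.8 kcal/mol. It also has a reaction energy in electronic energy between the minima at the two ends of the path at ωB97M-V/def2-TZVP//B3LYP-D3(BJ)/def2-SVP in the gas phase that comes to 6.7 kcal/mol. The transition state computed for this step is the exo one; the endo one lies lower in energy.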